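The question asks what each level of theory gives for the barrier and the reaction energy of the step below, and what going from the geometry's own level to each other level does to the barrier.

As drawn in `Cl[Si:3]Cl.C[SiH:7](C)c1cccc(F)c1>>C[Si:7](C)(c1cccc(F)c1)[SiH:3](Cl)Cl`, Si3 has two bonds, both to chlorine atoms, and carries no other group. Si7 has four bonds: to two methyl groups, to a phenyl ring with fluorine in the meta position, and to H7. On the product side Si3 has four bonds, to the two chlorine atoms, to the former H7 and to Si7, while Si7 still has its two methyl groups and its ring. So Si3-Si7 forms, Si3-H7 forms and Si7-H7 breaks, and the chlorine atoms, the methyl groups and the ring stay where they are. As drawn, from left to right, this step is an insertion of a silylene into the Si-H bond of a hydrosilane.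

The saddle point and the minima on both sides were optimised at B3LYP-D3(BJ)/def2-SVP, and ωB97M-V/def2-TZVP and ωB97X-D/6-311+G(d,p) are single points on those geometries. Three questions are open. What does each single-point level do to the barrier? How high is the barrier at each level? What reaction energy does each level give?

Throughout, unless the sentence names something else, read every energy as electronic energy at B3LYP-D3(BJ)/def2-SVP in the gas phase and every barrier as measured from the separated molecules. The shifts come first. Going from B3LYP-D3(BJ)/def2-SVP to ωB97M-V/def2-TZVP//B3LYP-D3(BJ)/def2-SVP, in electronic energy in the gas phase, raises the barrier, counted from the separated molecules, by 1.1 kcal/mol. For the second single-point level, going from B3LYP-D3(BJ)/def2-SVP to ωB97X-D/6-311+G(d,p)//B3LYP-D3(BJ)/def2-SVP, in electronic energy in the gas phase, moves the barrier, counted from the separated molecules, by 0.1 kcal/mol: the two values count as about the same.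

Now the barriers themselves. For the climb from `Cl[Si]Cl` and `C[SiH](C)c1cccc(F)c1` to the saddle point, the barrier in electronic energy above the separated molecules in the gas phase, always with the saddle point and the minima on both sides as optimised at B3LYP-D3(BJ)/def2-SVP, comes to 11.6 kcal/mol at B3LYP-D3(BJ)/def2-SVP, 12.7 kcal/mol at ωB97M-V/def2-TZVP and 11.5 kcal/mol at ωB97X-D/6-311+G(d,p).

The remaining question concerns the product `C[Si:7](C)(c1cccc(F)c1)[SiH:3](Cl)Cl`, with Si3 and Si7 bonded to each other and the former H7 on Si3. The calculation finds a -38.0 kcal/mol reaction energy at B3LYP-D3(BJ)/def2-SVP in the gas phase, in electronic energy, between the separate, relaxed molecules of the two sides. Next comes a -33.6 kcal/mol reaction energy at ωB97M-V/def2-TZVP//B3LYP-D3(BJ)/def2-SVP in the gas phase, in electronic energy, between the separate, relaxed molecules of the two sides. The third value is a -38.6 kcal/mol reaction energy at ωB97X-D/6-311+G(d,p)//B3LYP-D3(BJ)/def2-SVP in the gas phase, in electronic energy, between the separate, relaxed molecules of the two sides.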